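How high is the barrier when this iron hydride meets a ketone? That is the question for today, and the drawing comes first. `CC(=O)N(CC[C:3](C)=[O:2])C(C)=O.[FeH2:4]<-1<-2(<-[C-]#[O+])<-[NH:5](CC[P:8]1(c1ccccc1)c1ccccc1)CC[P]2(c1ccccc1)c1ccccc1>>CC(=O)N(CC[C@H:3](C)[O-:2])C(C)=O.[FeH+:4]<-1<-2(<-[P](CC[NH:5]1CC[P:8]2(c1ccccc1)c1ccccc1)(c1ccccc1)c1ccccc1)<-[C-]#[O+]`. A neural network potential named OrbMol v2 produced energies and coordinates. Reminder to myself before reading the iron side: in the drawing an arrow marks a bond for which the ligand gives both electrons. The two molecules make up a single complex at the start. The left partner is a ketone: C3 carries a methyl group and O2, and an ethylene chain runs from C3 to a nitrogen bearing acetyl groups. The right partner is the iron complex. The ligands of Fe4 at the start include carbon monoxide and an amine pincer with two diphenylphosphino arms. Besides those, Fe4 holds H4a and H4b as hydrides, N5 carries H5, and ethylene chains link N5 to P8 and to the other phosphorus, each of which bears phenyl rings. As drawn, the step is a hydride transfer from iron to a carbonyl carbon, which gives an ion pair. By the drawing, C3-H4b forms while Fe4-H4b breaks. In the final form C3 carries the former H4b, a methyl group, O2 and the chain, O2 is drawn as an alkoxide, and iron carries a positive charge. H4a stays on Fe4, and H5 stays on N5.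

What does the drawing leave open? How far has H4b travelled at the top of the barrier? Does H4b lose all contact with Fe4 by the end? Where does O2 go once it carries the charge? And which spin state were the points run in?

Spin first. All three points were computed with paired spins, as a singlet. No bond lengths are given for the start and the end, as too few were checked. Now the transfer itself. C3-H4b is 1.62 Å at the top of the barrier. At the top of the barrier Fe4-H4b stands at 1.64 Å. The carbonyl next. O2-C3 is 1.25 Å at the top of the barrier. Then the nitrogen side. At the top of the barrier N5-H5 is 1.03 Å. At the top of the barrier O2···H5 comes to 1.84 Å. Around the metal, the remaining contacts read like this. Fe4-H4a is 1.54 Å at the top of the barrier. At the top of the barrier Fe4-N5 is 2.07 Å. At the top of the barrier Fe4-P8 measures 2.21 Å. Now the last frame. At the end H4b still bridges to Fe4, although the drawing gives no bond. The step ends at an ion pair, in which O2 is held by H5 on N5.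

On to the energies. OrbMol v2 approximates ωB97M-V/def2-TZVPD; a small network trained at this level on similar steps corrected its electronic energies. Note for the margin: electronic energies hold no zero-point energy, while a hydrogen moves in this step. Barriers are counted from the first minimum, in gas-phase electronic energy. The step takes a climb of 6.3 kcal/mol to the saddle point. The start is one located arrangement of the partners, in one conformer, which need not be the lowest. Counted from the start, the final form is 1.9 kcal/mol higher. The same profile gives a barrier that comes to 4.4 kcal/mol for the way back. The earlier and later steps of the cycle were not calculated.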